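The forecaster saw only the drawn structures, the list of bonds that change, and the level and medium of the calculation that was to come; it saw no energy, no length and no bond order. The structures themselves say a good deal. In the labelled reaction `C=CC[N+:2](=[CH2:7])[O-:8].c1csc([C:4]#[CH:9])c1>>C=CC[N:2]1[CH2:7][CH:9]=[C:4](c2cccs2)[O:8]1`, partner A is `C=CC[N+:2](=[CH2:7])[O-:8]`, which bears N2, C7 and O8, and partner B is `[CH:9]#[C:4]c1cccs1`, which bears C4 and C9. Partner A carries an allyl group on N2, a positive formal charge on N2 and a negative one on O8, and C7 is a methylene end with nothing but hydrogen on it. Partner B is a terminal alkyne: C9 bears a hydrogen and C4 bears the thienyl ring. Two new bonds are needed to reach the product. C7-C9 forms and O8-C4 forms, and the product `C=CC[N:2]1[CH2:7][CH:9]=[C:4](c2cccs2)[O:8]1` contains a new ring of five atoms made of N2, C7, C9, C4 and O8. In the drawing C7-N2 drops to a single bond, and the triple bond of the alkyne becomes a double bond inside the new ring.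

From these structures the forecaster reasoned, mistakenly, that the methylene carbon would be the more nucleophilic end of partner A; in a nitrone such as this, that end is the oxygen. It reasoned further that the hydrogen-bearing carbon of the alkyne would be the more electrophilic end of partner B. The carbon-carbon contact was therefore expected to be the tighter of the two at the saddle point. The carbon-oxygen contact was expected to be longer, since the forecaster thought that the thienyl group delocalises at C4 and that the oxygen end would be less ready to bond. For the barrier, the forecaster argued that an alkyne should be a stiffer reaction partner than an alkene. It thought that the thienyl group would conjugate mildly and would do nothing to activate the alkyne, so the climb was expected to lie somewhat above that of comparable alkene cases. The forecaster assumed that the reaction would release energy, and it pictured the forming bonds as still long against their product values, so the saddle point was expected to come before the midpoint of the path.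

Now the calculation. The reacting atoms form a ring of five atoms at the saddle point, which is identified by a single imaginary frequency of 399i cm-1. The optimised structure has a C7-C9 distance of 2.08 Å at the transition state, against a C7-C9 distance of 1.50 Å at the product end of the path. On this carbon-carbon contact, the blind forecast of 2.22 Å for C7-C9 at the transition state was 0.14 Å too long, which counts as a hit. The second contact of the ring shows an O8-C4 distance of 2.38 Å, and the path ends with an O8-C4 distance of 1.37 Å at the product end of the path. The blind forecast of 2.40 Å for O8-C4 at the transition state was 0.02 Å too long, which counts as a hit.

The energies need a convention: unless something else is named, an energy here is an electronic energy at ωB97M-V/def2-TZVP on geometries from B3LYP-D3(BJ)/def2-SVP in the gas phase, and a barrier is counted from the separated molecules. On the geometry level itself the climb comes out as a 6.6 kcal/mol barrier in electronic energy above the separated molecules at B3LYP-D3(BJ)/def2-SVP in the gas phase. The single-point energies yield a 13.5 kcal/mol barrier in electronic energy above the separated molecules at ωB97M-V/def2-TZVP//B3LYP-D3(BJ)/def2-SVP in the gas phase. Regarding this height, the blind forecast of 14.0 kcal/mol for the barrier in electronic energy above the separated molecules at ωB97M-V/def2-TZVP//B3LYP-D3(BJ)/def2-SVP in the gas phase was 0.5 kcal/mol too high, which counts as a hit. The other side of the profile is described by a reaction energy in electronic energy between the separate, relaxed molecules of the two sides at ωB97M-V/def2-TZVP//B3LYP-D3(BJ)/def2-SVP in the gas phase that comes to -52.4 kcal/mol.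

What remains is the place of the saddle point along the path, and this is a question of bond orders; bond orders are Wiberg bond orders in the IAO basis and charges are IAO charges, at B3LYP-D3(BJ)/def2-SVP. In the calculation, C7-C9 has made 39% of its change in bond order at the transition state, and O8-C4 has made 20% of its change in bond order. Over both contacts, the two forming bonds have made 29% of their change in bond order on average. As to where that leaves the saddle point, the blind forecast that the transition state would be early holds: the saddle point is early.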